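The bonds to be made and broken are read by their atom labels from `C[C:5]#[N+:1][C-:3](c1cccc(C#N)c1)[CH:7]=[CH2:2]>>C[C:5]1=[N:1][C:3](c2cccc(C#N)c2)=[CH:7][CH2:2]1`. The step drawn here, read from left to right, is a 1,5-electrocyclisation of a C-vinyl nitrile ylide. One bond has to be made, C5-C2, and no bond breaks outright as drawn. Three drawn bonds change their order: C5-N1 drops from a triple to a double bond, C7-C2 drops to a single bond, and C3-C7 rises to a double bond. C3-N1 is drawn as a single bond on both sides. The reactant is an open chain of five atoms, joined in the sequence C5, N1, C3, C7, C2, so the new bond links the two ends of this chain. C5 carries a methyl group and its triple bond to N1. N1 bears a formal positive charge, and its neighbour C3 bears a formal negative charge. C3 has three neighbours: N1, C7 and a phenyl ring, whose cyano group stands meta to the point of attachment. C7 carries one hydrogen, and C2 is a methylene end with two hydrogens. The product is neutral as drawn, and what is new in it is a five-membered ring with one nitrogen, closed by C5-C2. C2 now stands in that ring as a saturated carbon with its two hydrogens, while the methyl group on C5 and the cyanophenyl group on C3 remain as substituents of the ring. Geometries from B3LYP-D3(BJ)/def2-SVP; on them electronic energies in the gas phase, barriers from the reactant at its lowest located minimum. At B3LYP/def2-SVP this step's barrier is 12.2 kcal/mol, at B3LYP-D3(BJ)/def2-SVP 11.5 kcal/mol: a move by -0.7 kcal/mol. The class's own record, 66 steps computed alike: a median move of -0.8 kcal/mol, eight of ten from -1.5 kcal/mol to -0.2 kcal/mol: this step lies inside that span. A next step of this class computed alike: its barrier at B3LYP/def2-SVP plus the class's median, give or take 0.7 kcal/mol, is what to expect at B3LYP-D3(BJ)/def2-SVP: it held in eight of ten or more of these steps. For this step the sum is 11.4 kcal/mol and the barrier at B3LYP-D3(BJ)/def2-SVP 11.5 kcal/mol: 0.1 kcal/mol apart, within the allowance; without the median added the miss is 0.7 kcal/mol; this step is itself among the 66 steps counted.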